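A: Look at what sits on the reacting atoms of `CCC[C:3](=[CH2:6])[CH2:2][O:1][C:4](OC)=[CH2:9]`. O1 links the methylene C2 to C4. C4 also carries a methoxy group and the terminal methylene C9. C3 bears the propyl chain and the other terminal methylene, C6.
B: Which bonds must change to reach `CCC[C:3]([CH2:6][CH2:9][C:4](OC)=[O:1])=[CH2:2]`?
A: C9-C6 forms and O1-C2 breaks. C4-O1 rises to a double bond, and C2-C3 rises to a double bond. C9-C4 drops to a single bond, and C3-C6 drops to a single bond. The reacting atoms form a ring of six atoms at the transition state, a chair.
B: What would one say about the energies from the structures alone?
A: The forecaster reasoned that the methoxy group on C4 should bring the barrier below that of the unsubstituted parent rearrangement. It expected the propyl group on C3 to be nearly neutral. The forecaster thought that making an ester carbonyl should release more energy than the parent case does.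
B: Fix the convention, then the height.
A: For what comes next, the level is ωB97M-V/def2-TZVP//B3LYP-D3(BJ)/def2-SVP in the gas phase and the energies are given in electronic energy, unless something else is named; a barrier is counted from the reactant at its lowest located minimum. The climb to the chair saddle point comes out as a barrier of 25.5 kcal/mol in electronic energy above the reactant at its lowest located minimum at ωB97M-V/def2-TZVP//B3LYP-D3(BJ)/def2-SVP in the gas phase.
B: And against the estimate?
A: On the height of the step, the blind forecast of 24.0 kcal/mol for the barrier in electronic energy above the reactant at its lowest located minimum at ωB97M-V/def2-TZVP//B3LYP-D3(BJ)/def2-SVP in the gas phase was 1.5 kcal/mol too low, which counts as a hit.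
B: Is there another starting point for the count?
A: Yes, the end of the path itself, which yields a barrier of 22.8 kcal/mol in electronic energy above the minimum at the reactant end of the path at ωB97M-V/def2-TZVP//B3LYP-D3(BJ)/def2-SVP in the gas phase.
B: Same geometries, other levels?
A: With the saddle point and the minima on both sides kept as optimised at B3LYP-D3(BJ)/def2-SVP, the barrier in electronic energy above the reactant at its lowest located minimum in the gas phase comes to 21.0 kcal/mol at B3LYP-D3(BJ)/def2-SVP, 27.0 kcal/mol at ωB97X-D/def2-SVP, 25.4 kcal/mol at ωB97X-D/def2-TZVP and 25.5 kcal/mol at ωB97M-V/def2-TZVP.
B: How do the shifts against the geometry's own level look?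
A: For the small basis, set against B3LYP-D3(BJ)/def2-SVP, ωB97X-D/def2-SVP//B3LYP-D3(BJ)/def2-SVP raises the barrier, counted from the reactant at its lowest located minimum, by 6.1 kcal/mol, both in electronic energy in the gas phase. For the triple-zeta variant, set against B3LYP-D3(BJ)/def2-SVP, ωB97X-D/def2-TZVP//B3LYP-D3(BJ)/def2-SVP raises the barrier, counted from the reactant at its lowest located minimum, by 4.5 kcal/mol, both in electronic energy in the gas phase.
B: That leaves the energy of the whole step.
A: The calculation finds a reaction energy of -37.2 kcal/mol in electronic energy between the separate, relaxed molecules of the two sides at ωB97M-V/def2-TZVP//B3LYP-D3(BJ)/def2-SVP in the gas phase.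
B: Set beside the estimate?
A: The blind forecast of -27.0 kcal/mol for the reaction energy in electronic energy between the separate, relaxed molecules of the two sides at ωB97M-V/def2-TZVP//B3LYP-D3(BJ)/def2-SVP in the gas phase was 10.2 kcal/mol too high.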